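What happens at the atoms of this step, and what barrier do two calculations give it?

Start from the drawing, `COc1cccc[n:1]1.C1CC1[C:3](=[O:4])[O:2][OH:6]>>COc1cccc[n+:1]1[O-:6].C1CC1[C:3]([OH:4])=[O:2]`, and look at what sits on and next to the reacting atoms. The step drawn here, read from left to right, is an oxidation of a pyridine at nitrogen to its N-oxide by a peracid.

The pyridine `COc1cccc[n:1]1` is a six-membered ring with one nitrogen, N1, which carries no hydrogen and no formal charge. One ring neighbour of N1 is a carbon bearing the methoxy group, and the other ring neighbour is a carbon bearing a hydrogen. The peracid `[O:4]=[C:3]([O:2][OH:6])C1CC1` has its reacting atoms in one chain. C3 carries a cyclopropyl group, a three-membered ring of carbons, and it is doubly bonded to O4 and singly bonded to O2. O2 is joined to O6, and O6 carries H6.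

Two bonds form in the step: N1-O6 and H6-O4. Two bonds break: O6-O2 and O6-H6. O6 passes from the peracid to the nitrogen, while H6 passes from O6 to O4. At C3, C3-O4 drops to a single bond and O2-C3 rises to a double bond. New on the right are the N-oxide `COc1cccc[n+:1]1[O-:6]`, with a positive formal charge on N1 and a negative one on O6, and the carboxylic acid `[O:2]=[C:3]([OH:4])C1CC1`, in which O4 bears the former H6.

On geometries from B3LYP-D3(BJ)/def2-SVP throughout: electronic energies in the gas phase, with barriers from the separated molecules. -3.6 kcal/mol: by so much this step's barrier moves from M06-2X/def2-TZVP, 29.3 kcal/mol, to ωB97M-V/def2-TZVP, 25.7 kcal/mol. In its class the 58 steps computed alike have a median move of -3.8 kcal/mol; the middle eight tenths reach from -4.0 kcal/mol to -3.6 kcal/mol: this step lies at the upper edge of that span. For a next step computed alike expect the barrier at ωB97M-V/def2-TZVP within 0.2 kcal/mol of its barrier at M06-2X/def2-TZVP plus the class's median: the sum lay that near in eight of ten or more of the steps counted. With nothing added this step's barrier at M06-2X/def2-TZVP lies 3.6 kcal/mol from the one at ωB97M-V/def2-TZVP; the class's median brings it to 25.5 kcal/mol, which is 0.2 kcal/mol off: within the allowance. None of the 58 steps counted is this step.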